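At the reactant end of the path, before any bond has started to change, there is one molecule, `CC(=O)O[C@@H](C)c1ccc(C)cc1`: the acetate ester of a secondary benzylic alcohol. Drawn with labels on the reacting atoms, the step is `Cc1ccc([C@@H:4]([O:7][C:1](C)=[O:6])[CH3:9])cc1>>C[C:1]([OH:6])=[O:7].Cc1ccc([CH:4]=[CH2:9])cc1`. As drawn, from left to right, this step is an ester pyrolysis (syn elimination of an acid from a carboxylic or carbonic ester).

In the ester, C4 is a stereocentre. It carries four different groups: a hydrogen, the ester oxygen O7, the methyl carbon C9 and a para-tolyl ring, whose own methyl group stands opposite the point of attachment. C9 is a plain methyl group on C4, with three hydrogens, and H9 is the one among them that moves. O7 joins C4 to the carbonyl carbon C1. C1 carries the carbonyl oxygen O6 and a methyl group. The reacting atoms thus make an unbroken chain, running from H9 through C9, C4, O7 and C1 to O6, with the former H9 and O6 as its two ends.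

Between the ends of the path, one bond forms and two break. H9-O6 is the new bond. H9-C9 breaks, and C4-O7 breaks. Three further bonds change order as drawn: C9-C4 rises to a double bond, O7-C1 rises to a double bond, and C1-O6 drops to a single bond. The two oxygens trade roles. O7, which links the two halves of the ester, ends as the carbonyl oxygen of the acid. O6, the carbonyl oxygen of the ester, ends as the hydroxyl oxygen carrying H9.

Two molecules come out of the step: `C[C:1](=[O:7])[OH:6]`, acetic acid, and `[CH2:9]=[CH:4]c1ccc(C)cc1`, para-methylstyrene. C4 and C9 make up the vinyl group of the styrene. C4 keeps its hydrogen and the para-tolyl ring, and C9 remains as a methylene end with its two other hydrogens. The para-tolyl ring with its methyl group stands unchanged on both sides of the reaction as drawn, and so does the methyl group on C1. At the saddle point the reacting atoms C4, O7, C1, O6, H9 and C9 form a ring of six atoms.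

How far a bond has come means the share that it has made of its change in Wiberg bond order between the path's two ends; energies are electronic, at B3LYP-D3(BJ)/def2-SVP, in the gas phase, counted from the minimum at the reactant end of the path. The barrier comes to 39.8 kcal/mol, the reaction energy to +8.4 kcal/mol. The saddle point in numbers: H9-O6 1.40 Å (bond order 0.30), H9-C9 1.26 Å (bond order 0.55) and C4-O7 2.18 Å (bond order 0.26). There the three forming and breaking bonds have come 50% of their way on the mean; in its class, 208 steps computed alike, the median is 53% and eight of ten lie between 50% and 55%: this step lies at the lower edge of that span, within a point of its end. Cut in two at their median reaction energy, +8.8 kcal/mol, these steps stand so: the less uphill half has its saddle points at a median of 52%, the other half at 53%: within a point of each other: in this class the two halves do not part; this step is of the less uphill half. Its class beside two others computed alike, in the order of their median reaction energies; each gives that median and the median of how far the bonds have come at the saddle points: 359 steps of the kind a 1,3-dipolar cycloaddition of an azimine to an alkyne: -50.3 kcal/mol, 30%; 151 steps of the kind a transfer of two hydrogens from an amine borane to a carbonyl group: -16.4 kcal/mol, 38%; this step's own class, 208 steps: +8.8 kcal/mol, 53%. A next step of this step's class has 3 points to allow for around the class's median: eight of ten or more of its steps keep within that.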